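Which bonds have to be made and which broken, by atom label, is what a synthetic chemist reads from the drawing: `CS(=O)(=O)[C-:1]([N+:2](C)=[CH2:3])[C:7](C1CCC1)=[O:6]>>CS(=O)(=O)[C:1]1=[C:7](C2CCC2)[O:6][CH2:3][N:2]1C`. As drawn, from left to right, this step is a ring closure of an acyl azomethine ylide to a 4-oxazoline. The left side is one molecule, open-chain in its reacting part, with two formal charges, plus on N2 and minus on C1. N2 and C3 share a double bond, with C3 as a methylene end, and C7 and O6 share a carbonyl double bond. The right side is one neutral molecule with a five-membered ring made of C1, C7, O6, C3 and N2. The one new bond is C3-O6, which joins the methylene end to the carbonyl oxygen and closes that ring. No link between two atoms is lost outright; the other changes are in how many bonds a pair of atoms shares. N2-C3 drops to a single bond. C7-O6 drops to a single bond as well. C1-C7 rises to a double bond, and it is the one carbon-carbon double bond in the new ring. The formal charges on N2 and C1 are gone on the right side. As for what is attached at the reacting atoms, C1 carries a methylsulfonyl group, N2 a methyl group and C7 a cyclobutyl group, while C3 carries two hydrogens. Everything here is at B3LYP-D3(BJ)/def2-SVP in the gas phase, the geometries and harmonic frequencies too; throughout this class one molecule becomes another; for both reaction energies the reactant side's energy is taken off the product side's: a difference between the reactant and the product, each at its lowest located minimum; 298.15 K, every species an ideal gas at 1 atm; the entropy term means minus the temperature times the entropy of the product side less that of the reactant side, so lost entropy shows as a plus. This step's reaction energy is -11.4 kcal/mol in electronic energy and -9.5 kcal/mol in free energy: a correction of +1.9 kcal/mol. +1.0 kcal/mol is the entropy term by itself: with the count of molecules unchanged, translation carries over and rotation nearly so; zero-point energy and thermal enthalpy make up the other +0.9 kcal/mol of the correction. Over all 17,607 computed steps in which one molecule becomes another, whatever their class, none larger than 26 non-hydrogen atoms, the corrections have their median at +0.1 kcal/mol; -1.6 kcal/mol to +3.1 kcal/mol holds four in five; for a step whose class is not counted, that gives the rule by the count of molecules: the electronic reaction energy as it stands, margin 3.0 kcal/mol. Narrowed to this class (55 counted steps) the median correction is +1.3 kcal/mol and four in five fall between +0.8 kcal/mol and +1.8 kcal/mol; this step lies over that range. For a further step of the class: add 1.3 kcal/mol to its electronic reaction energy to obtain the one in free energy; margin 0.5 kcal/mol, and at least four in five of the counted corrections lie that near the median; the two margins come from how far the corrections scatter; the error of the level itself is in neither. Worked on this step, the rule by the count of molecules keeps -11.4 kcal/mol; the calculation has -9.5 kcal/mol; the two lie 1.9 kcal/mol apart, inside the count's margin of 3.0 kcal/mol. The class's rule on this step: -11.4 kcal/mol plus 1.3 kcal/mol gives -10.1 kcal/mol, which lies 0.6 kcal/mol from the computed -9.5 kcal/mol, outside the class's margin of 0.5 kcal/mol; the nearer estimate is the class's.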